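Which bonds have to be made and which broken in `[CH:6]#[N+:8][CH2-:5].CC[C:3]#[C:9]C(=O)OC>>CC[C:3]1=[C:9](C(=O)OC)[CH2:5][N:8]=[CH:6]1`? The step drawn here, read from left to right, is a 1,3-dipolar cycloaddition of a nitrile ylide to an alkyne. Two bonds form, C6-C3 and C5-C9, and none breaks. Take the two molecules in turn. What is `[CH:6]#[N+:8][CH2-:5]`? It is a chain of three heavy atoms, C6, N8 and C5. C6 carries one hydrogen and is tied to N8 by a triple bond. N8 carries the formal positive charge and has a single bond to C5. C5 carries two hydrogens and the formal negative charge. And the other molecule, `CC[C:3]#[C:9]C(=O)OC`? Its reacting atoms are C3 and C9, joined by a triple bond. C3 carries an ethyl group. C9 carries a methyl ester group, whose carbonyl carbon is bonded straight to C9. Neither alkyne carbon carries a hydrogen. Which end meets which? As drawn, C6, the carbon with the hydrogen, bonds to C3, the carbon with the ethyl group. C5, the methylene end, bonds to C9, the carbon with the ester group. What becomes of the triple bond of the alkyne? C3-C9 drops to a double bond. What is new in `CC[C:3]1=[C:9](C(=O)OC)[CH2:5][N:8]=[CH:6]1`? You now have a five-membered ring made of C3, C9, C5, N8 and C6, closed by the two new bonds. C3 and C9 still carry the ethyl and ester groups, N8 now has a double bond to C6, C5 is a ring methylene between N8 and C9, and the formal charges are gone. Both barriers count from the separated molecules, at B3LYP-D3(BJ)/def2-SVP in the gas phase, with geometries and harmonic frequencies of that level; in this class two molecules meet at the saddle point. Added here is the change in zero-point energy, the energy that a molecule's vibrations keep even at absolute zero. In electronic energy 2.2 kcal/mol, with zero-point energy 3.3 kcal/mol: this reaction's correction comes to +1.1 kcal/mol. 31 reactions counted for the class: a median correction of +0.7 kcal/mol, four in five between +0.4 kcal/mol and +1.1 kcal/mol. For a further reaction of the class: its electronic barrier plus 0.7 kcal/mol, margin 0.4 kcal/mol: enough in at least four of five counted reactions. Here: 2.9 kcal/mol by the sum, 3.3 kcal/mol by the calculation: 0.4 kcal/mol apart, inside the margin.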